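The reactant end of the path holds two molecules, `C[N:8](C)[CH3:9]` and `N/[CH:2]=[N:4]\N`. In trimethylamine, N8 carries three methyl groups, and one of these methyl carbons is C9. In the other molecule, a chain runs from an amino group through C2 and N4 to a further amino group: C2 is double-bonded to N4, C2 also carries one hydrogen and one amino group, and N4 carries the other amino group. With the reacting atoms labelled, the reaction as drawn is `C[N:8](C)[CH3:9].N/[N:4]=[CH:2]\N>>C[N:8](C)[CH:2](N)[N:4](N)[CH3:9]`.

Reading the two sides against each other gives the bond changes. On the product side N8 is bonded to C2 and C9 is bonded to N4, so two bonds form, N8-C2 and C9-N4. C9-N8 breaks, which leaves N8 with its two remaining methyl groups, and C2-N4 drops to a single bond. C2 then has four single bonds: to N8, to N4, to its amino group and to its hydrogen. N4 has three single bonds: to C2, to C9 and to its amino group. The amino groups on C2 and N4 keep their places as drawn. The methyl carbon C9 thus passes from one nitrogen to the other. At the transition state the reacting atoms N8, C2, N4 and C9 form a ring of four atoms.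

The level is B3LYP-D3(BJ)/def2-SVP in the gas phase and the energies are given in electronic energy, unless something else is named; a barrier is counted from the complex of the two partners. Bond orders are Wiberg bond orders in the IAO basis. The path runs in one stage. The bonds to watch along it are N8-C2, C9-N4 and C9-N8. 1% into the stretch of the path in which the bonds change, the electronic energy at B3LYP-D3(BJ)/def2-SVP in the gas phase stands at 33.5 kcal/mol above the complex of the two partners; N8-C2 is 2.15 Å long (bond order 0.15), C9-N4 is 2.86 Å long (0.01), C9-N8 is 1.44 Å long (1.01).

Do these three bonds change together or one after the other? Along the path N8-C2 changes before C9-N4, and along the path N8-C2 changes before C9-N8. Where does the transition state lie on this stretch? The transition state comes at 57% of the stretch of the path in which the bonds change. Judged by how far the bond changes have come at the transition state, 59% on average (under 40% early, over 60% late), the transition state is central; the per cent of the stretch says where it lies on the way, which is another measure.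

How high does the path reach at that saddle point? The climb comes out as a barrier in electronic energy above the complex of the two partners at B3LYP-D3(BJ)/def2-SVP in the gas phase that comes to 85.2 kcal/mol. Beside it stands a barrier in electronic energy above the complex of the two partners at ωB97M-V/def2-TZVP//B3LYP-D3(BJ)/def2-SVP in the gas phase that comes to 88.3 kcal/mol. Which of the bonds has come furthest at the transition state? At the transition state, C9-N8 is less advanced than N8-C2, and at the transition state, C9-N8 is further along than C9-N4.

The methyl carbon C9 comes next, with its bonds to N8 and N4. 76% into the stretch of the path in which the bonds change, the electronic energy at B3LYP-D3(BJ)/def2-SVP in the gas phase stands at 72.8 kcal/mol above the complex of the two partners; N8-C2 is 1.45 Å long (bond order 0.96), C9-N4 is 2.19 Å long (0.63), C9-N8 is 2.31 Å long (0.13). The point at 76% of that stretch is not the path's end: its energy stands 73.3 kcal/mol above the minimum at the product end of the path. The calculation gives a reaction energy of -0.5 kcal/mol in electronic energy between the minima at the two ends of the path at B3LYP-D3(BJ)/def2-SVP in the gas phase.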